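On seeing `C#[C:2][CH:1](C)[CH3:3]` set against `C[C:6](=[O:9])O`, the forecaster thought of a group transfer around a ring of six reacting atoms. The drawn structures say what must change. C1-C2 breaks, and the alkynyl carbon C2 is bonded to the carboxyl carbon in the product, where C2-C6 forms. C3-H3 breaks at one methyl group of the alkyne, and H3-O9 forms at what was the carbonyl oxygen. C1-C3 rises to a double bond in `C=CC`, and C6-O9 drops to a single bond in `C#CC(C)(O)O`.

The forecaster reasoned that nothing in the alkyne partner activates the carbon-carbon bond that has to be given up. It thought that no pi bond of that partner sits in the ring, so that the step would be the transfer of a sigma bond. To the forecaster the carbonyl group of the acid was also a poor electrophile. On both counts it expected a very high barrier.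

For the geometry, the forecaster pictured the alkynyl group as something like an acetylide held between two carbons. It expected C1-C2 to be strongly stretched at the saddle point, with cationic character on C1 that the attached methyl group should stabilise. The forecaster thought that the hydrogen transfer would answer to this build-up of charge, and it therefore expected C3-H3 to be only moderately stretched. The forecaster judged the step to cost energy overall and the heavy-atom bond to be largely broken, and it concluded that the transition state would be late.

The saddle point and the energies are the RGD1 data set's: electronic energies at B3LYP-D3/TZVP in the gas phase, each side as the set optimised it, each molecule on its own. The set assigned the saddle point to this reaction with a trained classifier and reports no path followed from it at a DFT level. Bond orders (Wiberg, IAO basis) and IAO charges are ours, at B3LYP-D3(BJ)/def2-SVP on the set's geometries.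

The breaking carbon-carbon bond comes up as the opening item of the geometry. The optimised saddle point has C1-C2 measuring 1.94 Å at the transition state, together with C1-C2 with a bond order of 0.50. On this distance, the forecast of 2.15 Å for C1-C2 came out 0.21 Å too long.

The bond to hydrogen is taken next. Here the structure shows C3-H3 measuring 1.26 Å, and the same hydrogen has H3-O9 measuring 1.33 Å. The forecast of 1.30 Å for C3-H3 came out 0.04 Å too long, which counts as a hit.

The remaining length is that of the new carbon-carbon bond, found as C2-C6 measuring 1.65 Å. The bond orders of the two forming bonds can be set side by side: the bond order of C2-C6 at the transition state, 0.76, is larger than that of H3-O9, 0.34. For the two breaking bonds, the bond order of C1-C2 at the transition state, 0.50, and that of C3-H3, 0.54, are about the same. The two bonds that only change their order appear as C1-C3 with a bond order of 1.25 at the transition state and C6-O9 with a bond order of 1.23.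

How far has each bond come between the reactant and product pictures? As shares of the change, C2-C6 has made 77% of its change in bond order, and C1-C2 has made 52% of its change in bond order. For the hydrogen, C3-H3 has made 44% of its change in bond order, and H3-O9 has made 40% of its change in bond order. Within the hydrogen transfer itself, at the transition state, C3-H3 and H3-O9 are about equally far along. The evenness of the four changes is expressed by a synchronicity of 0.85 at the transition state. Over the whole set, the four forming and breaking bonds have made 53% of their change in bond order on average at the transition state. As to the position of the saddle point, the blind forecast that the transition state would be late does not hold: the saddle point is central.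

The energies close the account. The two sides are separated by a 33.4 kcal/mol reaction energy. For the back reaction the data set's energies yield a 42.5 kcal/mol reverse barrier above the separate products. In the forward direction the calculation gives a 75.9 kcal/mol barrier above the separate reactants. Regarding that height, the blind forecast of 90.0 kcal/mol for the barrier came out 14.1 kcal/mol too high. A second calculation, at the more reliable ωB97M-V/def2-TZVP//B3LYP-D3(BJ)/def2-SVP and with each molecule at its lowest located minimum, gives this step a forward barrier of 88.3 kcal/mol.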